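`Fc1ccc([C:7]2=[C:5](Cl)[C:9](=[O:6])[C:10](=[O:8])[O:4]2)cc1>>[O+:8]#[C-:10].Fc1ccc([C:7](=[O:4])[C:5](Cl)=[C:9]=[O:6])cc1`

`Cl[C:5]1=[C:7](C2CC2)[O:4][C:10](=[O:8])[C:9]1=[O:6]>>[O+:8]#[C-:10].Cl[C:5]([C:7](C1CC1)=[O:4])=[C:9]=[O:6]`

The two reactions shown share their class: either one, taken from left to right as drawn, is a loss of carbon monoxide from a furan-2,3-dione to an alpha-oxoketene.

The single change between the two structures is the group on C7: a 4-fluorophenyl ring in the 4-fluorophenyl member, a cyclopropyl ring in the cyclopropyl member. The left-hand side of each reaction holds one molecule, built on a five-membered ring. That ring runs O4, C7, C5, C9, C10 and back to O4; C7 and C5 share a double bond, C5 carries chlorine, and C9 and C10 are carbonyl carbons bearing O6 and O8. The right-hand side holds two molecules. One is carbon monoxide, made up of C10 and O8. The other is an open chain in which O4 is a carbonyl oxygen on C7, and C7 is joined to C5, the chlorine-bearing carbon of the ketene unit C5, C9, O6. The bond changes are the same in both members. O4-C10 breaks and C10-C9 breaks, and with these two bonds gone the ring is open. O4-C7 rises to a double bond. C9-C5 rises to a double bond. C5-C7 drops to a single bond. C10-O8, drawn double on the left-hand side, is drawn triple on the right-hand side. The changed group stands directly on C7 on both sides, an atom whose bonds change: on the left-hand side C7 is a ring atom, on the right-hand side the carbonyl carbon of the open chain.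

Neither the kind of energy nor the level changes: each number is an electronic reaction energy at B3LYP-D3(BJ)/def2-SVP; one definition serves both members: right-hand side less left-hand side, taken between the separate, relaxed molecules of the two sides; lower means further towards the negative; at 1.0 kcal/mol or less apart, two reaction energies are too close to call; reactants and products keep their gas-phase structures, and the solvent model is applied to these in a single-point calculation.

For the reaction energy in the gas phase the calculation returns 29.0 kcal/mol for the 4-fluorophenyl member and 25.6 kcal/mol for the cyclopropyl member; the two differ by 3.4 kcal/mol, with the cyclopropyl member the lower.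

In a conductor-like polarizable continuum model of toluene the reaction energy of the 4-fluorophenyl member is 30.2 kcal/mol and that of the cyclopropyl member 27.0 kcal/mol; the two differ by 3.2 kcal/mol, with the cyclopropyl member the lower.

The cyclopropyl member's reaction energy less the 4-fluorophenyl member's equals the energy of an exchange on paper, in which the cyclopropyl member's reaction runs forwards and the 4-fluorophenyl member's backwards.

On going from the gas phase to the conductor-like model of toluene the reaction energy of the 4-fluorophenyl member shifts by +1.2 kcal/mol, the one of the cyclopropyl member by +1.4 kcal/mol; with its sign, the difference is -3.4 kcal/mol before and -3.2 kcal/mol after the change, 0.2 kcal/mol apart.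

The count for this class covers 341 pairs built from 235 reactions: the median shift of a reaction energy is 0.9 kcal/mol in size, the median change of a difference 0.2 kcal/mol; eight in ten differences change by 0.5 kcal/mol or less; a lower member is named in the gas phase in 196 pairs; in the conductor-like model of toluene that member stays lower in 190, gives way in none, and the call is too close in 6; that count includes this pair.

For a pair of the class that was not counted, take the difference as it stands in the gas phase and use that value in the conductor-like model of toluene: eight pairs out of ten stay within 0.5 kcal/mol; in 190 of the 196 ranked pairs the lower member stays the same; for a single reaction energy the median shift is 0.9 kcal/mol, two times the difference's 0.2 kcal/mol or more; the counts compare one setting with the other and give no verdict on the continuum model.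

For this pair the rule is off by 0.2 kcal/mol, a miss within the 0.5 kcal/mol that covers eight pairs in ten; in the gas phase as in the conductor-like model of toluene, the lower reaction energy belongs to the cyclopropyl member.

How often such an estimate holds was counted on some computed cases of the class; for further cases it may hold less often.

On the same geometries the more reliable ωB97M-V/def2-TZVP gives gas-phase reaction energies of +20.5 kcal/mol for the 4-fluorophenyl member and +18.6 kcal/mol for the cyclopropyl member.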